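Start at the reacting atoms of the drawn reaction, `C/[C:6]([CH-:9][N+:1]#[C:3]c1ccc(Cl)cc1)=[N:2]\C1CC1>>C[c:6]1[cH:9][n:1][c:3](-c2ccc(Cl)cc2)[n:2]1C1CC1`. C3 carries a chlorophenyl ring and is triply bonded to N1, which has the formal positive charge. N1 is joined to C9, a carbon with one hydrogen and the formal negative charge. C9 is joined to C6, which bears a methyl group and is doubly bonded to N2, and N2 carries a cyclopropyl group.

As drawn, from left to right, this step is a ring closure of a C-imidoyl nitrile ylide to an imidazole.

What has to change? The product is a five-membered ring with both nitrogens in it. One new bond is needed: C3-N2 closes the ring, and nothing is drawn as breaking. The rest is a shift of bonds around the ring. C6-N2 drops to a single bond, C9-C6 rises to a double bond, and C3-N1 goes from triple to double. The drawing leaves the open questions: how close do C3 and N2 stand at the transition state, and how much of this shift has taken place there?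

Take the distance between the two ring-closing atoms. The optimised transition state has a C3-N2 distance of 2.55 Å at the transition state, and the finished ring has a C3-N2 distance of 1.39 Å at the product end of the path.

Where on the path does that place the saddle point? The transition state is early.

How much bonding is there across that gap? The bond orders are of Wiberg's kind, in the IAO basis and the charges are IAO charges, at B3LYP-D3(BJ)/def2-SVP. The calculation finds C3-N2 with a bond order of 0.18 at the transition state, and C3-N2 has made 10% of its change in bond order.

What of the bonds around the rest of the chain? At this point the structure shows C9-C6 with a bond order of 1.14, C3-N1 with a bond order of 1.97 and C6-N2 with a bond order of 1.69.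

Does charge pass between the two ring-closing atoms on the way to the saddle point? For the nitrogen, the calculation has a charge of -0.33 e on N2 at the reactant end of the path and a charge of -0.31 e on N2 at the transition state. For the carbon, it has a charge of 0.02 e on C3 at the reactant end of the path and a charge of 0.04 e on C3 at the transition state.

How high is the climb to this point? Unless something else is named, an energy here is an electronic energy at ωB97M-V/def2-TZVP on geometries from B3LYP-D3(BJ)/def2-SVP in the gas phase and a barrier is counted from the reactant at its lowest located minimum. For this ring closure the path has a 1.5 kcal/mol barrier above the reactant at its lowest located minimum, in electronic energy at ωB97M-V/def2-TZVP//B3LYP-D3(BJ)/def2-SVP in the gas phase.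

Where does the step end, once the imidazole stands? It ends with a reaction energy that comes to -64.9 kcal/mol between the reactant and the product, each at its lowest located minimum, in electronic energy at ωB97M-V/def2-TZVP//B3LYP-D3(BJ)/def2-SVP in the gas phase.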